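`[Pd:3]<-1(<-[CH2:6]=[CH:5]1C(=O)OC)([Br:2])(<-[C:1]1N(c2c(C)cccc2C)C=CN1c1c(cccc1C)C)[c:4]1cccc(c1)NC(NC1N2CCC[C@H]2C(=O)N=1)=O`

The organic partner is an aryl ring, bonded to Pd3 through C4. At the meta position of this ring stands a urea, whose far nitrogen is bonded to a pair of fused five-membered rings: a pyrrolidine and a ring holding an amidine and a lactam carbonyl, with one stereocentre at the fusion. Beside the aryl ring, methyl acrylate sits side-on on the same palladium through C5 and C6; C5 carries the ester and C6 is the terminal methylene. The whole step is drawn here. `[Pd:3]<-1(<-[CH2:6]=[CH:5]1C(=O)OC)([Br:2])(<-[C:1]1N(c2c(C)cccc2C)C=CN1c1c(cccc1C)C)[c:4]1cccc(c1)NC(NC1N2CCC[C@H]2C(=O)N=1)=O>>[Pd:3]<-12(<-[C:1]3N(C=CN3c3c(C)cccc3C)c3c(C)cccc3C)([Br:2])<-[cH]3[c:4]1(cc(cc3)NC(NC1=NC(=O)[C@H]3N1CCC3)=O)[CH2:6][C@@H:5]2C(=O)OC`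

The step is the shift of an aryl carbon from palladium to a bound alkene. The urea and its fused rings keep the same connections from start to end. The source of both energies and geometries is OrbMol v2 (a neural network potential). An arrow marks a ligand atom that lends electrons to the metal, and arrows from neighbouring carbons stand together for one side-on hold. The ligands on Pd3 at the start include a dixylyl imidazolylidene carbene and bromide. As drawn, C4-C6 forms, Pd3-C6 breaks, Pd3-C4 loosens and C5-C6 drops from a double to a single bond. In the end form C6 is a methylene bonded to both C4 and C5, while C5, still carrying the ester, is bonded to Pd3 and has become a stereocentre.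

The drawing leaves several matters open. Which groups lie opposite each other on Pd3, and does the alkene have to turn before it reacts? How far apart are C4 and C6 in the transition state, and how much of its hold on these carbons has Pd3 given up there? What becomes of the aryl ring once it has moved?

On Pd3, C4 lies opposite Br2 at the start and C5 opposite C1 at the end, and no rearranged form was computed. At the start the alkene already lies near the plane of the other ligands, and the cost of turning it from an upright form is not counted. The geometry along the path comes next. C4-C6 is 2.68 Å in the first minimum, 1.95 Å at the saddle point and 1.51 Å in the second minimum. Pd3-C4 is 2.02 Å in the first minimum and 2.11 Å in the transition structure. Pd3-C6 is 2.28 Å in the transition structure, against 2.34 Å in the first minimum and 2.75 Å in the second minimum. Within the alkene unit, at the saddle point C5-C6 comes to 1.43 Å; it is 1.35 Å in the first minimum and 1.53 Å in the second minimum. The angle C4-Pd3-C5 is 104° in the first minimum and 86° in the transition state. Pd3-C5 moves from 2.11 Å in the transition structure to 2.06 Å in the second minimum. At the end the ring that moved is held side-on by Pd3, through C4 and a neighbouring carbon, drawn as two arrows. In the first minimum Pd3-C1 is 2.02 Å, at the transition state 2.07 Å, in the second minimum 2.15 Å.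

OrbMol v2 approximates ωB97M-V/def2-TZVPD; a small network trained at this level on like steps corrected the electronic energies. Pd3-Br2 runs from 2.54 Å in the first minimum to 2.47 Å in the transition state and to 2.45 Å in the second minimum. Gas-phase electronic energy is meant, measured from the starting form. The shift demands a climb of 12.0 kcal/mol to the saddle point. The path started from one starting conformer. The end lies 10.8 kcal/mol below the start.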